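`C=[C:5]([OH:6])[CH:3](N)[C:7](=O)O`

In the drawn reactant, an alpha-amino acid whose side chain is an enol, C3 bears an amino group and a hydrogen, its neighbour C5 bears the hydroxyl oxygen O6 and a methylene end, and C7, also joined to C3, is the carbon of the carboxylic acid group. The reaction as drawn is `C=[C:5]([OH:6])[CH:3](N)[C:7](=O)O>>C=[C:5]=[CH:3]N.O=[C:7](O)[OH:6]`. The class of this step gathers steps that start from one molecule, drawn from two public data sets and recomputed at one level, in each of which, as here, a carbon-oxygen bond forms, a carbon-carbon bond breaks, a carbon-oxygen bond breaks and a carbon-carbon single bond becomes a double bond. Membership goes by the changing bonds and by which of them share an atom, not by what else the molecule bears; the largest member has 10 non-hydrogen atoms. The oxygen and the carbon that become bonded here stand on neighbouring carbons of one molecule: O6 on C5 and C7 on C3. In this step the C7-O6 bond forms, the C3-C7 bond breaks, the C5-O6 bond breaks, and the C3-C5 bond rises to a double bond. At the saddle point the reacting atoms C3, C5, O6 and C7 form a ring of four atoms. The step gives two molecules from one. One product, `C=[C:5]=[CH:3]N`, is an allene: C5 now has a double bond to the methylene carbon and another to C3, and C3 bears the amino group and a hydrogen. The other, `O=[C:7](O)[OH:6]`, is carbonic acid: C7 now bears O6 as a third oxygen.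

The two barriers told here count from the minimum at the reactant end of the path; in this class one molecule passes through the saddle point; all at B3LYP-D3(BJ)/def2-SVP, geometries and harmonic frequencies too, as an ideal gas at 298.15 K and 1 atm. A Gibbs free energy of activation adds to the electronic barrier the changes in zero-point energy, thermal enthalpy and, times minus the temperature, entropy. This step has an electronic barrier of 83.1 kcal/mol; in free energy it stands at 79.9 kcal/mol: a correction of -3.2 kcal/mol. Four in five of 325 counted steps of the class show a correction from -4.6 kcal/mol to -1.5 kcal/mol, median -2.8 kcal/mol; this step's correction lies inside that range. A margin of 1.8 kcal/mol around the electronic barrier less 2.8 kcal/mol took in at least four in five of these steps: keep it for a further step. Tried on this step: 83.1 kcal/mol with 2.8 kcal/mol taken off comes to 80.3 kcal/mol; the calculation gives 79.9 kcal/mol: 0.4 kcal/mol off, inside the margin.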